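The bonds to be made and broken stand in the drawn reaction `CCO[c:2]1[cH:5][cH:8][c:4]([O:12][CH2:9]/[CH:7]=[CH:13]/C)[cH:6][cH:11]1>>CCO[C:2]1=[CH:5][C@H:8]([C@@H:13](C)[CH:7]=[CH2:9])[C:4](=[O:12])[CH:6]=[CH:11]1`: C8-C13 forms and O12-C9 breaks. C8 is a ring carbon bonded to C4, the ring carbon that bears O12. C9 is the methylene carbon on O12, and C7 and C13 are the alkene carbons of the chain, with the methyl group on C13. In the same step C4-O12 rises to a double bond, C9-C7 rises to a double bond and C7-C13 drops to a single bond. Within the ring, C8-C4 drops to a single bond, C8-C5 drops to a single bond, and C5-C2 and C11-C6 each rise to a double bond. The product is a ketone at C4, and C8 carries a hydrogen and the new side chain. The step drawn here, read from left to right, is a Claisen-type [3,3]-sigmatropic rearrangement of an allyl vinyl or allyl aryl ether, sulfide or amine.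

The saddle point and the minima on both sides were optimised at B3LYP-D3(BJ)/def2-SVP. At that saddle point six atoms, C4, O12, C9, C7, C13 and C8, form a ring in a chair. What barrier does the level of the optimisation give? What do other levels give as single points on those optimised structures, and what reaction energy goes with each?

The setting, unless another is named: electronic energy, B3LYP-D3(BJ)/def2-SVP, the gas phase, with a barrier measured from the reactant at its lowest located minimum. For this step the calculation gives a 33.4 kcal/mol barrier above the reactant at its lowest located minimum, in electronic energy at B3LYP-D3(BJ)/def2-SVP in the gas phase. Two of the single-point levels carry no dispersion term. One of them yields a 37.3 kcal/mol barrier above the reactant at its lowest located minimum, in electronic energy at B3LYP/6-31G(d)//B3LYP-D3(BJ)/def2-SVP in the gas phase. Its partner yields a 39.1 kcal/mol barrier above the reactant at its lowest located minimum, in electronic energy at B3LYP/def2-SVP//B3LYP-D3(BJ)/def2-SVP in the gas phase. Another functional, with a dispersion term, arrives at a 37.2 kcal/mol barrier above the reactant at its lowest located minimum, in electronic energy at PBE0-D3(BJ)/def2-SVP//B3LYP-D3(BJ)/def2-SVP in the gas phase. Two remaining levels share one functional and differ in basis set. The first of this pair returns a 37.6 kcal/mol barrier above the reactant at its lowest located minimum, in electronic energy at ωB97X-D/6-311+G(d,p)//B3LYP-D3(BJ)/def2-SVP in the gas phase. The second returns a 39.5 kcal/mol barrier above the reactant at its lowest located minimum, in electronic energy at ωB97X-D/def2-TZVP//B3LYP-D3(BJ)/def2-SVP in the gas phase.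

Now the reaction energies, with the levels in the same order. The level of the optimisation gives a reaction energy of 9.8 kcal/mol between the reactant and the product, each at its lowest located minimum, in electronic energy at B3LYP-D3(BJ)/def2-SVP in the gas phase. The single points start with a reaction energy of 12.1 kcal/mol between the reactant and the product, each at its lowest located minimum, in electronic energy at B3LYP/6-31G(d)//B3LYP-D3(BJ)/def2-SVP in the gas phase. Next comes a reaction energy of 12.8 kcal/mol between the reactant and the product, each at its lowest located minimum, in electronic energy at B3LYP/def2-SVP//B3LYP-D3(BJ)/def2-SVP in the gas phase. The third single point brings a reaction energy of 9.7 kcal/mol between the reactant and the product, each at its lowest located minimum, in electronic energy at PBE0-D3(BJ)/def2-SVP//B3LYP-D3(BJ)/def2-SVP in the gas phase. The pair with the shared functional has a reaction energy of 5.3 kcal/mol between the reactant and the product, each at its lowest located minimum, in electronic energy at ωB97X-D/6-311+G(d,p)//B3LYP-D3(BJ)/def2-SVP in the gas phase. Its second member has a reaction energy of 7.2 kcal/mol between the reactant and the product, each at its lowest located minimum, in electronic energy at ωB97X-D/def2-TZVP//B3LYP-D3(BJ)/def2-SVP in the gas phase.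

How far does each barrier stand from that of the level of the optimisation? For the opening single point, from B3LYP-D3(BJ)/def2-SVP to B3LYP/6-31G(d)//B3LYP-D3(BJ)/def2-SVP the barrier, counted from the reactant at its lowest located minimum, rises by 3.9 kcal/mol; both barriers are in electronic energy in the gas phase. The dispersion term has its own figure: at B3LYP-D3(BJ)/def2-SVP, in electronic energy, the D3(BJ) dispersion term lowers the barrier, counted from the reactant at its lowest located minimum, by 5.7 kcal/mol. For the third single point, from B3LYP-D3(BJ)/def2-SVP to PBE0-D3(BJ)/def2-SVP//B3LYP-D3(BJ)/def2-SVP the barrier, counted from the reactant at its lowest located minimum, rises by 3.8 kcal/mol; both barriers are in electronic energy in the gas phase. Turning to the pair with the shared functional, from B3LYP-D3(BJ)/def2-SVP to ωB97X-D/6-311+G(d,p)//B3LYP-D3(BJ)/def2-SVP the barrier, counted from the reactant at its lowest located minimum, rises by 4.2 kcal/mol; both barriers are in electronic energy in the gas phase. With the second basis set of that pair, from B3LYP-D3(BJ)/def2-SVP to ωB97X-D/def2-TZVP//B3LYP-D3(BJ)/def2-SVP the barrier, counted from the reactant at its lowest located minimum, rises by 6.1 kcal/mol; both barriers are in electronic energy in the gas phase.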